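What happens in this step, bond by bond, and what barrier does the calculation give it?

Start with what can be read off the drawing, the groups on and next to the reacting atoms: `C=C/[CH:6]=[N+:3](/C)[O-:8].N#C[C:2](C#N)=[CH2:7]>>C=C[C@H:6]1[N:3](C)[O:8][C:2](C#N)(C#N)[CH2:7]1`. The step drawn here, read from left to right, is a 1,3-dipolar cycloaddition of a nitrone to an alkene.

The nitrone is the left-hand molecule. Its reacting carbon, C6, bears one hydrogen and a vinyl group, and a double bond joins it to N3. N3 carries a methyl group and a formal positive charge. O8, bonded to N3 alone, carries the formal negative charge. The reacting stretch of this molecule is C6, N3 and O8, with C6 and O8 as its two ends. The carbon-carbon double bond of the vinyl group appears unchanged on the right-hand side of the reaction, so that group takes no part in the bond changes as drawn.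

The alkene is the right-hand molecule. Its double bond joins C7, a methylene end with two hydrogens, to C2. C2 bears two cyano groups and no hydrogen, so the two ends of this double bond differ.

The labels pair the ends: C6 meets C7, and O8 meets C2. Two bonds form, C6-C7 and O8-C2. C6-N3 drops to a single bond, and C7-C2 drops to a single bond. The new bonds close a ring through C6, N3, O8, C2 and C7. C6 is now a stereocentre bearing the vinyl group, C2 carries both cyano groups and O8, and neither N3 nor O8 has a formal charge.

Electronic energies in the gas phase, barriers from the separated molecules; both levels on geometries from B3LYP-D3(BJ)/def2-SVP. This step's barrier is 11.6 kcal/mol at B3LYP/def2-SVP and 3.1 kcal/mol at B3LYP-D3(BJ)/def2-SVP: it moves by -8.5 kcal/mol. That move has a median of -8.6 kcal/mol in its class (299 steps computed alike) and runs from -10.1 kcal/mol to -7.3 kcal/mol in eight of ten: this step lies inside that span. In eight of ten or more of these steps the class's median, added to the barrier at B3LYP/def2-SVP, gave the barrier at B3LYP-D3(BJ)/def2-SVP to within 1.5 kcal/mol: on a next step of the class computed alike allow for that much. For this step too the sum came within the allowance: 3.0 kcal/mol, 0.1 kcal/mol from its barrier at B3LYP-D3(BJ)/def2-SVP.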